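`COC/[C:7](C)=[S+:2]/[O-:8].FC(F)(F)[C:6]#[CH:1]`

Both reactions start from the same molecule, `COC/[C:7](C)=[S+:2]/[O-:8]`, with its chain of C7, S2 and O8, and both send it onto a terminal triple bond between C1 and C6. The same atoms react in the same sense in each case: C7-C1 forms at the hydrogen-bearing end, O8-C6 forms at the other end, so a ring of five atoms closes through C7, S2, O8, C6 and C1. The methoxymethyl and methyl groups on C7 stay as they are in both.

One thing differs: the group on C6. One member carries trifluoromethyl, in `[CH:1]#[C:6]C(F)(F)F`, and the other carries oxazol-2-yl, in `[CH:1]#[C:6]c1ncco1`. This group sits directly on an atom that gains a bond, and C1, the neighbour of C6, gains the other new bond. What does the exchange do to the barrier? What does it do to O8-C6, the bond at the substituted atom, and what to C7-C1, one atom further on?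

Take the barrier. For the energies here, barriers are counted from the separated molecules; unless something else is named they are given in electronic energy, in the gas phase, at ωB97M-V/def2-TZVP//B3LYP-D3(BJ)/def2-SVP. Across the two reactions, from the trifluoromethyl member to the oxazol-2-yl member the barrier in electronic energy above the separated molecules at ωB97M-V/def2-TZVP//B3LYP-D3(BJ)/def2-SVP in the gas phase goes up by 1.9 kcal/mol, from 21.8 kcal/mol to 23.7 kcal/mol.

The transition states come next, beginning at the substituted atom. How long is O8-C6 in each? O8-C6 at the transition state of the oxazol-2-yl member, 2.46 Å, is longer than that bond at the transition state of the trifluoromethyl member, 2.12 Å. How long is C7-C1, the bond one atom away from the group? C7-C1 at the transition state of the oxazol-2-yl member, 2.07 Å, is shorter than that bond at the transition state of the trifluoromethyl member, 2.26 Å.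

Distances leave open how much bonding each contact carries. For that measure, bond orders are Wiberg bond orders in the IAO basis, at B3LYP-D3(BJ)/def2-SVP. How far has each new bond come on its way to the product? The share of its change in bond order that O8-C6 has made at the transition state of the trifluoromethyl member, 27%, is larger than that at the transition state of the oxazol-2-yl member, 17%, and the share of its change in bond order that C7-C1 has made at the transition state of the oxazol-2-yl member, 42%, is larger than that at the transition state of the trifluoromethyl member, 31%. Inside the oxazol-2-yl member, at the transition state of the oxazol-2-yl member, C7-C1 is further along than O8-C6. Where do the two transition states stand on the path as a whole? In the calculation, the transition state is early in both members.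

The step ends in the closed ring, `COC[C@@]1(C)C=C(C(F)(F)F)OS1` for trifluoromethyl and `COC[C@@]1(C)C=C(c2ncco2)OS1` for oxazol-2-yl. How do the two ends of the path compare? Computed for the two rings, the reaction energy in electronic energy between the separate, relaxed molecules of the two sides at ωB97M-V/def2-TZVP//B3LYP-D3(BJ)/def2-SVP in the gas phase for the trifluoromethyl member, -54.1 kcal/mol, is lower than that for the oxazol-2-yl member, -52.6 kcal/mol.

Does the barrier go along with the C7-C1 distance at the transition state in this pair?

In this pair the lower barrier in electronic energy above the separated molecules at ωB97M-V/def2-TZVP//B3LYP-D3(BJ)/def2-SVP in the gas phase goes with the longer C7-C1 distance at the transition state.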